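`C1CC12[CH:9]=[CH:3][CH:1]=[CH:5]2.COC(OC)[CH:2]=[O:8]`

Next to the reacting carbons C9 and C5 stands one spiro carbon, and the aldehyde carbon C2 carries a dimethoxymethyl group beside its double bond to O8, as drawn in `C1CC12[CH:9]=[CH:3][CH:1]=[CH:5]2.COC(OC)[CH:2]=[O:8]>>COC(OC)[C@H:2]1[C@H:9]2C3(CC3)[C@H:5]([CH:1]=[CH:3]2)[O:8]1`. The spiro carbon is the atom that two rings share. C9 and C5 each bear one hydrogen and are the two ends of the diene. C2 also bears one hydrogen, and the two methoxy groups stand on the carbon next to it. Two bonds form, C9-C2 and C5-O8, one between two carbons and one between carbon and oxygen. A six-membered ring closes through C2, C9, C3, C1, C5 and O8. C2-O8 drops to a single bond, C9-C3 and C1-C5 drop to single bonds, and C3-C1 rises to a double bond. The spiro carbon then forms the one-atom bridge of the bicyclic product `COC(OC)[C@@H]1O[C@H]2C=C[C@@H]1C21CC1`. Two molecules become one.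

The step drawn here, read from left to right, is a hetero-Diels-Alder reaction of a diene with a heterodienophile.

How high is the barrier of this step? Which kind of energy goes into that number, and from which zero is it counted? One saddle point stands behind each figure that comes next.

The level is ωB97M-V/def2-TZVP//B3LYP-D3(BJ)/def2-SVP in the gas phase, the energies are given in electronic energy and a barrier is counted from the separated molecules, unless something else is named. This step's numbers are for its exo transition state, which lies above the endo one. The calculation places the saddle point at a barrier of 20.7 kcal/mol above the separated molecules, in electronic energy at ωB97M-V/def2-TZVP//B3LYP-D3(BJ)/def2-SVP in the gas phase.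

Zero-point energy is the vibrational energy that a molecule keeps even in its lowest vibrational state. This correction yields a barrier of 22.7 kcal/mol above the separated molecules, in electronic energy with zero-point energy at ωB97M-V/def2-TZVP//B3LYP-D3(BJ)/def2-SVP in the gas phase. Enthalpy is the next kind, with a barrier of 21.9 kcal/mol above the separated molecules, in enthalpy at ωB97M-V/def2-TZVP//B3LYP-D3(BJ)/def2-SVP in the gas phase. Free energy then brings a barrier of 36.1 kcal/mol above the separated molecules, in free energy (harmonic, 1 atm) at ωB97M-V/def2-TZVP//B3LYP-D3(BJ)/def2-SVP in the gas phase. A second treatment of the vibrations gives a barrier of 36.6 kcal/mol above the separated molecules, in free energy (low modes after Grimme, 1 atm) at ωB97M-V/def2-TZVP//B3LYP-D3(BJ)/def2-SVP in the gas phase. The standard state comes next. For the two treatments, the change of standard state brings a barrier of 34.2 kcal/mol above the separated molecules, in free energy (harmonic, 1 M) at ωB97M-V/def2-TZVP//B3LYP-D3(BJ)/def2-SVP in the gas phase and a barrier of 34.7 kcal/mol above the separated molecules, in free energy (low modes after Grimme, 1 M) at ωB97M-V/def2-TZVP//B3LYP-D3(BJ)/def2-SVP in the gas phase.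

All these barriers start from the separated molecules. The two partners also form a complex at the reactant end of the path, a minimum of its own. What does the count look like from there? From this minimum the path reaches the saddle point with a barrier of 28.6 kcal/mol above the complex of the two partners, in electronic energy at ωB97M-V/def2-TZVP//B3LYP-D3(BJ)/def2-SVP in the gas phase. The same zero gives a barrier of 32.1 kcal/mol above the complex of the two partners, in free energy (harmonic, 1 M) at ωB97M-V/def2-TZVP//B3LYP-D3(BJ)/def2-SVP in the gas phase. Counted from the complex of the two partners the barrier in electronic energy at B3LYP-D3(BJ)/def2-SVP in the gas phase is 10.1 kcal/mol higher than counted from the separated molecules. The depth of the complex is no sharp number here: in a double-zeta basis close partners borrow each other's basis functions, and that lowers both the complex and the transition state by a few kcal/mol against the separated molecules.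

Where does the path lead? The step has a -3.8 kcal/mol reaction energy between the minima at the two ends of the path, in electronic energy at ωB97M-V/def2-TZVP//B3LYP-D3(BJ)/def2-SVP in the gas phase. The same path has a 1.3 kcal/mol reaction energy between the minima at the two ends of the path, in electronic energy at B3LYP-D3(BJ)/def2-SVP in the gas phase.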